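What can be read off the drawing before any energy is named? The first molecule, `C[C:9]1(C)[NH:6][N:2]1[OH:3]`, is a ring of three atoms: C9, N6 and N2. C9 carries two methyl groups, N6 carries a hydrogen, and N2 carries the hydroxyl group O3-H3. The second molecule, `[O:1]=[CH2:5]`, is a carbonyl group, O1 and C5, with two hydrogens on C5. The product is `C[C:9](C)([CH2:5][OH:1])[NH:6][N:2]=[O:3]`, an open chain.

Which bonds must change to get there? C9-C5 forms and O1-H3 forms. C9-N2 breaks, so the small ring opens, and O3-H3 breaks. N2-O3 rises to a double bond, and C5-O1 drops to a single bond. At the saddle point the reacting atoms form a ring of six atoms: C9, C5, O1, H3, O3 and N2.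

A sceptic now asks how high the saddle point lies, and at once a second thing: counted from where, and by which method? For what comes next, energies are given in electronic energy at B3LYP-D3(BJ)/def2-SVP in the gas phase, unless something else is named, and a barrier is counted from the separated molecules. The geometries were optimised at B3LYP-D3(BJ)/def2-SVP, and there the calculation gives a 24.0 kcal/mol barrier in electronic energy above the separated molecules at B3LYP-D3(BJ)/def2-SVP in the gas phase.

How does that number depend on the dispersion term of the method? With the term left out, the calculation gives a 29.8 kcal/mol barrier in electronic energy above the separated molecules at B3LYP/def2-SVP//B3LYP-D3(BJ)/def2-SVP in the gas phase. Put as a difference, at B3LYP-D3(BJ)/def2-SVP, in electronic energy, the D3(BJ) dispersion term lowers the barrier, counted from the separated molecules, by 5.7 kcal/mol.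

What does another functional with another basis set give on the same set of geometries? The calculation gives a 35.1 kcal/mol barrier in electronic energy above the separated molecules at M06-2X/def2-TZVP//B3LYP-D3(BJ)/def2-SVP in the gas phase. According to the calculation, going from B3LYP-D3(BJ)/def2-SVP to M06-2X/def2-TZVP//B3LYP-D3(BJ)/def2-SVP, in electronic energy in the gas phase, raises the barrier, counted from the separated molecules, by 11.1 kcal/mol.

One functional remains, and the question is again how high the barrier stands there and what the shift against the geometry's own level is. The calculation gives a 36.1 kcal/mol barrier in electronic energy above the separated molecules at ωB97M-V/def2-TZVP//B3LYP-D3(BJ)/def2-SVP in the gas phase. According to the calculation, going from B3LYP-D3(BJ)/def2-SVP to ωB97M-V/def2-TZVP//B3LYP-D3(BJ)/def2-SVP, in electronic energy in the gas phase, raises the barrier, counted from the separated molecules, by 12.1 kcal/mol.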